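The case is `CC(C)[C@:4]1(C)[C:6](C)=[CH:8][C:1]1=O>>CC(C)/[C:4](C)=[C:6](\C)[CH:8]=[C:1]=O`. On the left, C1 is a carbonyl carbon in a ring of four carbons, bonded to C4 and C8. C4 carries a methyl group and an isopropyl group, and it is the stereocentre of the drawing. C6 carries a methyl group and is double-bonded to C8, which bears a hydrogen. The product keeps these groups on the same carbons, and C1 keeps its oxygen.

As drawn, C1-C4 breaks and the ring opens. C1-C8 rises to a double bond, C6-C4 rises to a double bond, and C8-C6 drops to a single bond. The step drawn here, read from left to right, is an electrocyclic ring opening of a cyclobutenone to a vinylketene.

The saddle point of this step and the minima on both sides were optimised at B3LYP-D3(BJ)/def2-SVP in the gas phase, and every other level discussed here is a single point on those structures. How high does the saddle point stand above the reactant at the level of the optimisation? How far does that height differ at each of the four single-point levels? And on which side of zero does the reaction energy fall at each of them?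

What follows is electronic energy at B3LYP-D3(BJ)/def2-SVP in the gas phase, with each barrier counted from the reactant at its lowest located minimum, wherever nothing else is named. The shifts come first, one level at a time. For the first of the single points, set against B3LYP-D3(BJ)/def2-SVP, B3LYP/6-31G(d)//B3LYP-D3(BJ)/def2-SVP moves the barrier, counted from the reactant at its lowest located minimum, by 0.2 kcal/mol: the two values count as about the same; both barriers are in electronic energy in the gas phase. For the second, set against B3LYP-D3(BJ)/def2-SVP, B3LYP-D3(BJ)/def2-TZVP//B3LYP-D3(BJ)/def2-SVP lowers the barrier, counted from the reactant at its lowest located minimum, by 1.6 kcal/mol; both barriers are in electronic energy in the gas phase. The third and fourth single points use the basis set of the second, each with a functional of its own. For the third, set against B3LYP-D3(BJ)/def2-SVP, PBE0-D3(BJ)/def2-TZVP//B3LYP-D3(BJ)/def2-SVP raises the barrier, counted from the reactant at its lowest located minimum, by 1.2 kcal/mol; both barriers are in electronic energy in the gas phase. For the fourth, set against B3LYP-D3(BJ)/def2-SVP, ωB97X-D/def2-TZVP//B3LYP-D3(BJ)/def2-SVP raises the barrier, counted from the reactant at its lowest located minimum, by 3.6 kcal/mol; both barriers are in electronic energy in the gas phase.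

Now the barriers themselves, in the same order, opening with the level of the optimisation. One set of structures, the saddle point and the minima on both sides as optimised at B3LYP-D3(BJ)/def2-SVP, gives a barrier in electronic energy above the reactant at its lowest located minimum in the gas phase of 30.2 kcal/mol at B3LYP-D3(BJ)/def2-SVP, 30.0 kcal/mol at B3LYP/6-31G(d), 28.6 kcal/mol at B3LYP-D3(BJ)/def2-TZVP, 31.4 kcal/mol at PBE0-D3(BJ)/def2-TZVP and 33.8 kcal/mol at ωB97X-D/def2-TZVP.

The reaction energies form a separate question, taken in that order again. Beginning where the structures were optimised, the calculation returns a 1.8 kcal/mol reaction energy at B3LYP-D3(BJ)/def2-SVP in the gas phase, in electronic energy, between the reactant and the product, each at its lowest located minimum. The first single point yields a 1.4 kcal/mol reaction energy at B3LYP/6-31G(d)//B3LYP-D3(BJ)/def2-SVP in the gas phase, in electronic energy, between the reactant and the product, each at its lowest located minimum. The second has a -1.2 kcal/mol reaction energy at B3LYP-D3(BJ)/def2-TZVP//B3LYP-D3(BJ)/def2-SVP in the gas phase, in electronic energy, between the reactant and the product, each at its lowest located minimum. The third has a 3.6 kcal/mol reaction energy at PBE0-D3(BJ)/def2-TZVP//B3LYP-D3(BJ)/def2-SVP in the gas phase, in electronic energy, between the reactant and the product, each at its lowest located minimum. The fourth closes the series with a 4.1 kcal/mol reaction energy at ωB97X-D/def2-TZVP//B3LYP-D3(BJ)/def2-SVP in the gas phase, in electronic energy, between the reactant and the product, each at its lowest located minimum.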